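In `CO[C:6](C)=[C:7]=O.COC(C[CH:4]=[O:8])OC>>COC(C[C@@H:4]1[C@:6](C)(OC)[C:7](=O)[O:8]1)OC` the bonds to make are C6-C4 and C7-O8, and the bonds to bring from double to single are C6-C7 and C4-O8. As drawn, from left to right, this step is a [2+2] cycloaddition of a ketene with a carbonyl compound to a beta-lactone.

One partner is the ketene `CO[C:6](C)=[C:7]=O`. Its C6 and C7 are joined by a double bond, and C7 carries a second double bond, to an oxygen atom that has no label and stays on C7 throughout. C6 is the substituted end of the ketene: it bears a methoxy group and a methyl group, and no hydrogen. The other partner is the aldehyde `COC(C[CH:4]=[O:8])OC`. Its C4 bears one hydrogen and is double-bonded to O8. C4 also carries a methylene group, and that methylene is bonded to an acetal carbon with two methoxy groups and one hydrogen. None of the atoms of this side chain is labelled, and none of its bonds is among those that change.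

C6-C4 is a new carbon-carbon bond, between the substituted end of the ketene and the aldehyde carbon. C7-O8 is a new carbon-oxygen bond, between the central carbon of the ketene and the aldehyde oxygen.

The product `COC(C[C@H:4]1[O:8][C:7](=O)[C@@:6]1(C)OC)OC` has a new four-membered ring of C4, C6, C7 and O8. In it C7 bears its unlabelled oxygen as a carbonyl group, C6 bears the methyl and methoxy groups, and C4 bears the hydrogen and the side chain. C4 and C6 are both stereocentres as drawn.

The geometries come from B3LYP-D3(BJ)/def2-SVP; the barriers, electronic energies in the gas phase, count from the separated molecules. This step's barrier is 12.9 kcal/mol at B3LYP-D3(BJ)/def2-SVP and 17.1 kcal/mol at B3LYP-D3(BJ)/def2-TZVP: it moves by +4.2 kcal/mol. The 357 steps of its class computed alike show +3.0 kcal/mol in the median for that change, eight of ten between +2.2 kcal/mol and +4.1 kcal/mol: this step lies over the upper end of that span. Add the class's median to a barrier at B3LYP-D3(BJ)/def2-SVP: in eight of ten or more of these steps the sum lay within 1.1 kcal/mol of the barrier at B3LYP-D3(BJ)/def2-TZVP; on a next step of the class allow for as much. On this step itself 12.9 kcal/mol with the median added gives 15.9 kcal/mol, 1.2 kcal/mol from the 17.1 kcal/mol at B3LYP-D3(BJ)/def2-TZVP: outside that allowance.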